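The case begins with the drawn structures: `COc1cc(Sc2nc3c(N)nc(F)nc3n2CCC[C:8]#[CH:3])cc(OC)c1OC.Fc1ccc(C[N:5]=[N+:1]=[N-:4])cc1>>COc1cc(Sc2nc3c(N)nc(F)nc3n2CCC[c:8]2[cH:3][n:5](Cc3ccc(F)cc3)[n:1][n:4]2)cc(OC)c1OC`. On the left, the substrate carries a terminal alkyne, C8 triple-bonded to C3, at the end of a three-carbon chain on a ring nitrogen. The fluorobenzyl azide holds N5, N1 and N4 in a row, with the benzylic carbon on N5. On the right, the new bonds are C3-N5 and C8-N4, and C3 keeps its hydrogen. The product carries a five-membered ring in place of the alkyne and the azide.

In kind, the step is a cycloaddition of an azide to a terminal alkyne that gives the 1,4-triazole.

The forecaster was given the drawings, the bonds that change, the method and the questions, but no number. The forecaster reasoned that neither partner was strongly activated. It reasoned that the alkyne bore only a simple alkyl chain. The forecaster judged the benzyl group to be electronically close to a plain alkyl group. It assumed that the remote purine and fluoroaryl groups would have little direct effect on the reacting atoms. The forecaster expected a barrier like that of a small alkyl azide with a simple terminal alkyne. It reasoned that this barrier would mostly be the cost of bending both partners out of linearity. The forecaster pictured the fluorobenzyl ring against the purine or the trimethoxyphenyl ring at the saddle point. It thought dispersion from that contact would bring the barrier down in the gas phase.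

For the forming bonds, the forecaster reasoned that the unhindered end nitrogen N4 would bond somewhat ahead of N5. It reasoned that the benzyl-bearing N5 would keep more of its bond to N1. The forecaster thought the alkyl group at C8 would lengthen C8-N4 slightly. It concluded that C8-N4 would be the shorter forming bond and C3-N5 the longer.

The scale is gas-phase electronic energy, from the isolated molecules. A neural network potential named OrbMol v2 provided energies and geometries. The potential was built to copy ωB97M-V with def2-TZVPD. Energies and geometries both include a correction from a small network taught on similar steps at the potential's target DFT level.

The step as a whole carries a -85.8 kcal/mol reaction energy between the separate, relaxed molecules of the two sides. For the saddle point itself the computation gives an activation barrier of 9.7 kcal/mol. The blind guess of 18.0 kcal/mol for the barrier lies 8.3 kcal/mol over the calculated value. The barrier is that of a single initial conformer.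

The electronic picture of that structure comes next. GFN2-xTB provided charges and Wiberg bond orders. The substrate has given up electron density at the saddle point, and the fluorobenzyl azide has taken up electron density at the saddle point. The forming bonds show a bond order of 0.24 for C3-N5 in the transition structure and a bond order of 0.26 for C8-N4. The alkyne and azide bonds stand at a bond order of 2.59 for C3-C8, a bond order of 1.50 for N5-N1 and a bond order of 2.03 for N1-N4.

Distances remain. The product holds C3-N5 measuring 1.35 Å at the product end and C8-N4 measuring 1.36 Å at the path's product end. The computed saddle point has C3-N5 measuring 2.15 Å. The guess of 2.23 Å for C3-N5 is 0.08 Å longer than the calculated value. C3-N5 at the transition state, 2.15 Å, and C8-N4, 2.14 Å, are about the same. The blind guess of 2.13 Å for C8-N4 at the saddle point is 0.01 Å shorter than the calculated value.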